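`C/[C:7](C1OCCO1)=[S+:8]\[O-:1].FC(F)(F)[CH:4]=[CH2:2]>>C[C@:7]1(C2OCCO2)[S:8][O:1][CH2:2][C@@H:4]1C(F)(F)F`

`C/[C:7](C1OCCO1)=[S+:8]\[O-:1].O=C[CH:4]=[CH2:2]>>C[C@@:7]1(C2OCCO2)[S:8][O:1][CH2:2][C@H:4]1C=O`

One class holds both reactions shown: taken from left to right as drawn, either one is a 1,3-dipolar cycloaddition of a sulfine (a thiocarbonyl oxide) to an alkene.

The single change between the two structures is the group on C4: a trifluoromethyl group in the trifluoromethyl member, a formyl group in the formyl member. In each member the left-hand side holds two molecules. One is the same sulfine in both, with C7 double-bonded to S8, O1 attached to S8, a formal positive charge on S8 and a formal negative charge on O1; C7 also bears a methyl group and a ring of three carbons and two oxygens. The other molecule is an alkene in which C4 is double-bonded to the methylene carbon C2. The right-hand side of each member is a single molecule, and its five-membered ring runs from C7 through S8, O1, C2 and C4 back to C7. Two bonds are new there: C7-C4 and O1-C2. C7-S8 drops to a single bond, C4-C2 drops to a single bond, and the formal charges on S8 and O1 are gone. The changed group stands directly on C4, an atom whose bonds change, on both sides of the arrow. On the left-hand side C4 is an alkene carbon, one end of the double bond to C2. On the right-hand side C4 is a ring carbon bonded to both C7 and C2.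

The same structures, those optimised at B3LYP-D3(BJ)/def2-SVP, are used at both levels; lower means more negative or less positive, and a lower member is named only where the two differ by more than 1.0 kcal/mol; a reaction energy is, for both members, the difference between the separate, relaxed molecules of the two sides, left-hand side subtracted from right-hand side; the reaction energies compared are electronic ones, for the gas phase.

For the reaction energy at B3LYP-D3(BJ)/def2-SVP the calculation returns -45.4 kcal/mol for the trifluoromethyl member and -39.2 kcal/mol for the formyl member; the two differ by 6.2 kcal/mol, with the trifluoromethyl member the lower.

At ωB97M-V/def2-TZVP the trifluoromethyl member shows a reaction energy of -35.9 kcal/mol, the formyl member one of -31.6 kcal/mol: a difference of 4.3 kcal/mol, and the trifluoromethyl member lies lower.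

Subtracting the trifluoromethyl member's reaction energy from the formyl member's gives the energy of a formal exchange: the formyl member's reaction forwards, the trifluoromethyl member's backwards.

From B3LYP-D3(BJ)/def2-SVP to ωB97M-V/def2-TZVP, +9.5 kcal/mol is the shift of the trifluoromethyl member's reaction energy and +7.6 kcal/mol that of the formyl member's; with its sign, the difference is +6.2 kcal/mol before and +4.3 kcal/mol after the change, 1.9 kcal/mol apart.

From 376 reactions of this class 480 pairs were formed and counted: a reaction energy shifts by 8.2 kcal/mol in the median, a difference by 0.8 kcal/mol (sizes only); eight in ten differences change by 1.7 kcal/mol at most; ranking is possible at B3LYP-D3(BJ)/def2-SVP for 374 pairs: at ωB97M-V/def2-TZVP the ranking comes out the same in 318, opposite in 3, too close to call in 53; this pair is part of that count.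

For a pair of the class that was not counted, estimate the difference at ωB97M-V/def2-TZVP by the one at B3LYP-D3(BJ)/def2-SVP; eight times out of ten the two lie within 1.7 kcal/mol; the ranking is kept in 318 of 374 ranked pairs; one reaction energy alone shifts by 8.2 kcal/mol in the median, at least double the 0.8 kcal/mol of a difference; the accuracy of either level is not what these counts test.

For this pair the rule is off by 1.9 kcal/mol, a miss outside the 1.7 kcal/mol that covers eight pairs in ten; at B3LYP-D3(BJ)/def2-SVP as at ωB97M-V/def2-TZVP, the lower reaction energy belongs to the trifluoromethyl member.

How often such an estimate holds was counted on some computed cases of the class; for further cases it may hold less often.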